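`C[N:3]1[C:2](=[O:5])[C:9](=O)[C:7](Cl)=[C:1]1c1c(F)c(F)c(F)c(F)c1F`

Two adjacent carbonyl carbons, C2 and C9, sit in the ring of `C[N:3]1[C:2](=[O:5])[C:9](=O)[C:7](Cl)=[C:1]1c1c(F)c(F)c(F)c(F)c1F`; C2 is bonded to N3, which bears a methyl group, and C9 is bonded to C7, which bears a chlorine. C1 closes the ring between C7 and N3 and carries a pentafluorophenyl group. In `COc1ccccc1C1=C(Cl)C(=O)C(=O)N1C` the same position carries a 2-methoxyphenyl group, and nothing else in the molecule differs. Both rings are five-membered. The reaction as drawn for the first member is `C[N:3]1[C:2](=[O:5])[C:9](=O)[C:7](Cl)=[C:1]1c1c(F)c(F)c(F)c(F)c1F>>C/[N:3]=[C:1](\c1c(F)c(F)c(F)c(F)c1F)[C:7](Cl)=[C:9]=O.[C-:2]#[O+:5]`. N3-C2 breaks and C2-C9 breaks, and C2 leaves with O5 as carbon monoxide. C2-O5 rises to a triple bond, N3-C1 rises to a double bond, C9-C7 rises to a double bond and C7-C1 drops to a single bond, which leaves an open chain with a ketene end. The varied group stands on C1, a neighbour of N3, and C1 holds neither of the two bonds that break.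

The forecaster reasoned that a ring donating electron density into C1 would free the nitrogen lone pair for the developing imine. It expected the 2-methoxyphenyl group to donate in this way and lower the barrier. The forecaster thought the pentafluorophenyl group would drain density from the ring and raise the barrier. The forecaster reasoned that the effect would arrive through one carbon. The forecaster concluded that the 2-methoxyphenyl member would lie below the other by a stated gap. Barriers are counted from the reactant at its lowest located minimum; unless something else is named they are given in electronic energy, in the gas phase, at ωB97M-V/def2-TZVP//B3LYP-D3(BJ)/def2-SVP. The blind forecast that the 2-methoxyphenyl member would have the lower barrier does not hold: the barrier in electronic energy above the reactant at its lowest located minimum at ωB97M-V/def2-TZVP//B3LYP-D3(BJ)/def2-SVP in the gas phase for the pentafluorophenyl member, 45.6 kcal/mol, is lower than that for the 2-methoxyphenyl member, 47.1 kcal/mol. As to the size of the difference, the blind forecast of 2.0 kcal/mol for the gap by which the 2-methoxyphenyl member would lie below the other, both barriers taken in electronic energy above the reactant at its lowest located minimum at ωB97M-V/def2-TZVP//B3LYP-D3(BJ)/def2-SVP in the gas phase, came out 3.5 kcal/mol too large. From one member to the other, the barrier in electronic energy above the reactant at its lowest located minimum at ωB97M-V/def2-TZVP//B3LYP-D3(BJ)/def2-SVP in the gas phase of the 2-methoxyphenyl member lies 1.5 kcal/mol above that of the pentafluorophenyl member.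

How far have N3-C2 and C2-C9 come at the transition state of each member, and how evenly? Here the bond orders are of Wiberg's kind, in the IAO basis, at B3LYP-D3(BJ)/def2-SVP. The two members are about the same in the mean share of their change in bond order that the two breaking bonds have made, the share of its change in bond order that N3-C2 has made, the share of its change in bond order that C2-C9 has made and the synchronicity, all at the transition state. Where on the path does each saddle point stand? In the calculation, the transition state is late in both members.

The step ends at `C/N=C(/C(Cl)=C=O)c1c(F)c(F)c(F)c(F)c1F` or `C/N=C(/C(Cl)=C=O)c1ccccc1OC`, each with `[C-]#[O+]`. Across the whole step, the reaction energy in electronic energy between the separate, relaxed molecules of the two sides at ωB97M-V/def2-TZVP//B3LYP-D3(BJ)/def2-SVP in the gas phase for the 2-methoxyphenyl member, 35.9 kcal/mol, is higher than that for the pentafluorophenyl member, 33.5 kcal/mol. For the level of the geometries, the barrier in electronic energy above the reactant at its lowest located minimum at B3LYP-D3(BJ)/def2-SVP in the gas phase for the 2-methoxyphenyl member, 50.0 kcal/mol, is higher than that for the pentafluorophenyl member, 48.2 kcal/mol.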